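A: Start from the drawings. The reactant is `C[O:2][CH2:9][CH:4](C)[N:3](C)C`, the product `C[O:2][CH:4](C)[CH2:9][N:3](C)C`. O2 carries its methyl group throughout, N3 its two methyl groups. In the reactant O2 sits on the methylene carbon C9, and N3 on its neighbour C4, the carbon with the methyl branch.

B: And in the product the two heteroatoms have traded carbons. Which bonds does that take?

A: C9-N3 forms and C4-O2 forms. C9-O2 breaks and C4-N3 breaks. The carbon-carbon link between C4 and C9 is drawn the same on both sides, and the four reacting atoms close a ring of four atoms at the saddle point.

B: Nothing is computed yet for this case. How high is the barrier of such an exchange, going by its relatives? Tell me what counts as a relative.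

A: Gladly.

The class is defined by the bonds that form and break (C9-N3 and C4-O2 form, and C9-O2 and C4-N3 break), by one reactant molecule and by the RGD1 data set, computed anew at B3LYP-D3(BJ)/def2-SVP; nothing else is shared by rule.

The numbers of the class are counted over the 52 reactions of this class from the RGD1 data set that we have computed anew, each with a path of our own that joins its two ends.

B: Then give me the convention before the energies.

A: For what follows, barriers are counted from the minimum at the reactant end of the path; unless something else is named they are given in electronic energy, in the gas phase, at ωB97M-V/def2-TZVP//B3LYP-D3(BJ)/def2-SVP. The anchor is a median barrier of the class of 80.5 kcal/mol in electronic energy above the minimum at the reactant end of the path. Around it the spread is marked by a 10th-percentile barrier of the class of 74.3 kcal/mol and a 90th-percentile barrier of the class of 88.6 kcal/mol.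

B: What does the card say for this reaction itself?

A: Here the class card's estimate of 80.6 kcal/mol for the barrier in electronic energy above the minimum at the reactant end of the path at ωB97M-V/def2-TZVP//B3LYP-D3(BJ)/def2-SVP in the gas phase, made without this reaction, came out 4.1 kcal/mol too high.

B: How reliable is such an estimate across the set?

A: The test by leaving out yields a mean absolute error of 4.8 kcal/mol for the card's own estimate of the barrier in electronic energy (the median of the other members), each member left out in turn. Counted another way, for 31% of the members the left-out estimate lies within two kcal/mol of the calculated barrier.

B: Now the reaction's own energies.

A: The calculation finds a 76.5 kcal/mol barrier in electronic energy above the minimum at the reactant end of the path at ωB97M-V/def2-TZVP//B3LYP-D3(BJ)/def2-SVP in the gas phase. Between the two isomers lies a reaction energy of -2.9 kcal/mol in electronic energy between the minima at the two ends of the path at ωB97M-V/def2-TZVP//B3LYP-D3(BJ)/def2-SVP in the gas phase.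

B: On to the geometry. What do the four bonds look like at the saddle point?

A: The optimised structure has 1.58 Å for C9-N3 and 2.37 Å for C4-O2 and 2.35 Å for C9-O2 and 1.62 Å for C4-N3 at the transition state.

B: How do the two oxygen distances compare?

A: In that structure C4-O2 at the transition state, 2.37 Å, and C9-O2, 2.35 Å, are about the same.

B: Could the card have told us these lengths?

A: For the nitrogen bonds, the class card's estimate of 1.69 Å for C9-N3 at the transition state, made without this reaction, came out 0.11 Å too long, and the class card's estimate of 1.68 Å for C4-N3 at the transition state, made without this reaction, came out 0.06 Å too long. For the oxygen bonds, the class card's estimate of 2.27 Å for C4-O2 at the transition state, made without this reaction, came out 0.10 Å too short, and the class card's estimate of 2.32 Å for C9-O2 at the transition state, made without this reaction, came out 0.03 Å too short.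

B: Lengths are one measure. How far has each bond come?

A: For that question, bond orders are Wiberg bond orders in the IAO basis, at B3LYP-D3(BJ)/def2-SVP. Of the two forming bonds, at the transition state, C9-N3 is further along than C4-O2. Of the two breaking ones, at the transition state, C4-N3 is less advanced than C9-O2.

B: And where along the path does the saddle point stand?

A: By the calculation, this is a central transition state.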